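Every reacting atom in this case shows in the drawn structures what it carries: `C/[N:8]=[N+:6](\C)[N-:5]C(=O)CC#N.FC(F)(F)[C:1]#[CH:9]>>C[N:8]1[N:6](C)[N:5](C(=O)CC#N)[CH:9]=[C:1]1C(F)(F)F`. As drawn, from left to right, this step is a 1,3-dipolar cycloaddition of an azimine to an alkyne. The azimine, `C/[N:8]=[N+:6](\C)[N-:5]C(=O)CC#N`, is an open chain of three nitrogen atoms. N8 at one end bears a methyl group and is joined by a double bond to the middle atom N6, which bears a second methyl group and the formal positive charge. N5 at the other end is joined to N6 by a single bond, holds the formal negative charge and bears an acyl group: its carbonyl carbon stands directly on N5, and a methylene carbon links that carbonyl to a cyano group. The groups on the two ends of the chain are therefore different, a methyl group on N8 and the cyanoacetyl group on N5. The alkyne, `[CH:9]#[C:1]C(F)(F)F`, has three carbon atoms. C1 bears a trifluoromethyl group, C9 bears one hydrogen, and C1-C9 is a triple bond. The reaction as drawn pairs N8 with C1 and N5 with C9. Two bonds form in this step, N8-C1 and N5-C9. N8-N6 drops to a single bond, and C1-C9 drops to a double bond. At the saddle point the reacting atoms form a ring of five atoms. The product, `C[N:8]1[C:1](C(F)(F)F)=[CH:9][N:5](C(=O)CC#N)[N:6]1C`, is a five-membered ring of three nitrogen atoms and two carbon atoms, and it is drawn with no formal charge on N6 or N5. N8 and N6 keep their methyl groups and N5 its acyl group, while the new double bond joins C1, with the trifluoromethyl group, to C9, with its hydrogen. Barriers from the complex of the two partners, in electronic energy, in the gas phase, on geometries optimised at B3LYP-D3(BJ)/def2-SVP. From the separated molecules this step's barrier at B3LYP-D3(BJ)/def2-SVP reads 1.0 kcal/mol; they first bind to a complex 11.5 kcal/mol below them, and from that complex the barriers here are counted. The depth of the complex is no sharp number here: in a double-zeta basis close partners borrow each other's basis functions, and that lowers both the complex and the transition state by a few kcal/mol against the separated molecules. This step's barrier is 12.5 kcal/mol at B3LYP-D3(BJ)/def2-SVP and 14.5 kcal/mol at B3LYP-D3(BJ)/def2-TZVP: it moves by +2.0 kcal/mol. In its class, 304 steps computed alike, the same change comes to +2.2 kcal/mol in the median and to between +1.6 kcal/mol and +2.8 kcal/mol in eight of ten: this step lies inside that span. What to allow for on a next step of this class computed alike: 0.6 kcal/mol around the barrier at B3LYP-D3(BJ)/def2-SVP with the class's median added, as in eight of ten or more of these steps. This step's own sum, 14.7 kcal/mol, misses its barrier at B3LYP-D3(BJ)/def2-TZVP by 0.2 kcal/mol: within the allowance; with nothing added the two barriers lie 2.0 kcal/mol apart; this step is itself among the 304 steps counted.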